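`CC(C)(C1OCCO1)[C:7]#[CH:1].C[S:6][OH:5]>>CC(C)(C1OCCO1)[C:7](=[CH2:1])[S@:6](C)=[O:5]`

`CC(C)(c1cccc(Cl)c1)[C:7]#[CH:1].C[S:6][OH:5]>>CC(C)(c1cccc(Cl)c1)[C:7](=[CH2:1])[S@@:6](C)=[O:5]`

As drawn, from left to right, either reaction is a syn addition of a sulfenic acid to an alkyne over five centres, giving the vinyl sulfoxide.

The 1,3-dioxolan-2-yl member and the 3-chlorophenyl member differ at one place: the group on the quaternary carbon of the alkyne. In the 1,3-dioxolan-2-yl member, that group is a five-membered ring of three carbons and two oxygens, a cyclic acetal joined through the carbon between the two oxygens. In the 3-chlorophenyl member, it is a benzene ring joined through one ring carbon, with a chlorine at the meta position.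

The rest of the drawing is shared. Each alkyne is terminal: C1 carries a hydrogen, and C7 is bonded to the quaternary carbon, which also carries two methyl groups. The partner in both reactions is methanesulfenic acid, a small molecule with a methyl group on S6. S6 is bonded to O5, and O5 carries H5.

On the bench drawing, the same bonds change in both reactions. O5-H5 breaks, C1-H5 forms and C7-S6 forms. C1-C7 is a triple bond in the alkyne and a double bond in the product, and S6-O5 goes from a single bond to a double bond. The changed group is bonded to the quaternary carbon, and that carbon is bonded to C7. The group therefore stands one carbon away from C7, and none of its own bonds changes.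

In each product, C1 is a methylene end, and C7 carries S6 and the quaternary carbon with its group. S6 carries the methyl group, C7 and O5.

A gap is called only where it is larger than 1.0 kcal/mol; the barriers are told in electronic energy, in the gas phase; each structure is the one optimised at B3LYP-D3(BJ)/def2-SVP, whatever the level of its energy; for either member a barrier is the height above the separated molecules.

At M06-2X/def2-TZVP one finds a barrier of 13.1 kcal/mol for the 1,3-dioxolan-2-yl member and of 10.2 kcal/mol for the 3-chlorophenyl member; between the two lies a gap of 2.9 kcal/mol, the 3-chlorophenyl member being the lower.

The 1,3-dioxolan-2-yl member comes to a barrier of 12.8 kcal/mol at ωB97M-V/def2-TZVP, the 3-chlorophenyl member to one of 9.5 kcal/mol, a gap of 3.3 kcal/mol with the 3-chlorophenyl member as the lower.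

With the change of level the 1,3-dioxolan-2-yl member's barrier moves by -0.3 kcal/mol and the 3-chlorophenyl member's by -0.7 kcal/mol; the 3-chlorophenyl member's barrier less the 1,3-dioxolan-2-yl member's makes a gap of -2.9 kcal/mol before the change and of -3.3 kcal/mol after, a move of 0.4 kcal/mol.

Among 217 counted pairs that 172 reactions of the class form, a single barrier moves by a median of 0.7 kcal/mol, the gap of a pair by a median of 0.2 kcal/mol, signs left aside; eight of ten gaps keep within 0.4 kcal/mol; 104 of the pairs have a gap that is called at M06-2X/def2-TZVP: at ωB97M-V/def2-TZVP the order is kept in 95 of these, turned round in none and too close to call in 9; this pair is among those counted.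

When a further pair of the class is taken up, the estimate of the gap at ωB97M-V/def2-TZVP is the gap at M06-2X/def2-TZVP, to within 0.4 kcal/mol in eight cases of ten; the barriers themselves move at least twice as far: 0.7 kcal/mol in the median against 0.2 kcal/mol; these numbers are on the change of level alone, not on how true either level is.

Worked on this pair: a move of 0.4 kcal/mol, within the 0.4 kcal/mol that eight of ten keep; the pair's order holds: the 3-chlorophenyl member has the lower barrier at M06-2X/def2-TZVP and at ωB97M-V/def2-TZVP.

How often such an estimate holds was counted on some computed cases of the class; for further cases it may hold less often.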